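`CC[C:5]#[N+:7][CH2-:8].C1CO[CH:6]=[CH:2]C1>>CC[C:5]1=[N:7][CH2:8][C@@H:6]2OCCC[C@H:2]12`

`C[C:5]#[N+:7][CH2-:8].C1CO[CH:6]=[CH:2]C1>>C[C:5]1=[N:7][CH2:8][C@@H:6]2OCCC[C@H:2]12`

The two reactions shown share their class: either one, taken from left to right as drawn, is a 1,3-dipolar cycloaddition of a nitrile ylide to an alkene.

One group tells the two structures apart: the ethyl member has an ethyl group on C5, and the methyl member has a methyl group there. On the left-hand side of each reaction stand two separate molecules. One is the nitrile ylide, a chain of C5, N7 and C8, with a carbon-nitrogen triple bond, a positive formal charge on N7 and a negative one on the methylene end, C8. The other is a six-membered ring holding one oxygen, with a double bond between C2 and C6; C6 is the ring carbon bonded to that oxygen. On the right-hand side stands one molecule with two fused rings. Two bonds form, C5-C2 and C8-C6, and they close a new five-membered ring of C5, N7, C8, C6 and C2, which shares its C2-C6 edge with the oxygen ring. C2-C6 drops to a single bond. The triple bond of the ylide appears as a carbon-nitrogen double bond in the new ring, and the formal charges are gone. The changed group stands directly on C5, an atom that takes a new bond, on the left-hand side and on the right-hand side alike.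

Lower means further towards the negative; at 1.0 kcal/mol or less apart, two reaction energies are too close to call; both reaction energies are defined alike: the difference between the separate, relaxed molecules of the two sides, with the left-hand side subtracted; the reaction energies compared come from the single level B3LYP-D3(BJ)/def2-SVP, for the gas phase; structures are not part of the comparison: reactants and products are those of B3LYP-D3(BJ)/def2-SVP, and so are the harmonic frequencies; free energy is meant at 298.15 K, with each molecule as an ideal gas at 1 atm; both reactions join two molecules into one; the entropy lost with the free motion of two molecules enters only the free energy, with a plus sign.

The ethyl member has a reaction energy of -68.3 kcal/mol in electronic energy, the methyl member one of -65.3 kcal/mol: a difference of 3.0 kcal/mol, and the ethyl member lies lower.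

The ethyl member's reaction energy in free energy amounts to -48.5 kcal/mol, the methyl member's to -46.2 kcal/mol: the ethyl member is lower in reaction energy by 2.3 kcal/mol.

Run the methyl member's reaction forwards and the ethyl member's backwards, on paper: the energy of that exchange is the methyl member's reaction energy less the ethyl member's.

As the kind of energy changes, the ethyl member's reaction energy shifts by +19.8 kcal/mol, the methyl member's by +19.1 kcal/mol; the difference was +3.0 kcal/mol and becomes +2.3 kcal/mol: a change of 0.7 kcal/mol.

For 328 counted pairs from 315 reactions of the class, by size, reaction energies shift by 19.5 kcal/mol in the median and differences change by 0.5 kcal/mol; eight in ten differences change by no more than 0.9 kcal/mol; a lower member can be named in electronic energy in 225 pairs: in free energy the same member is lower in 198, the other in none, and the call is too close in 27; this pair was itself counted for the class.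

On a further pair from this class, take the difference in free energy to be its value in electronic energy: within 0.9 kcal/mol of that value eight times out of ten; the lower member stays the lower in 198 of 225 pairs that can be ranked; single reaction energies are shifted at least twice as much, 19.5 kcal/mol against 0.5 kcal/mol in the median; the 0.9 kcal/mol reflects how the differences scatter, not how accurate the harmonic treatment is.

This pair: a change of 0.7 kcal/mol in the difference, within the 0.9 kcal/mol that covers eight pairs in ten; the ranking is the same both times: the ethyl member lies lower in electronic energy and in free energy.

How often such an estimate holds was counted on some computed cases of the class; for further cases it may hold less often.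

On the same geometries the more reliable ωB97M-V/def2-TZVP gives electronic reaction energies of -75.2 kcal/mol for the ethyl member and -72.9 kcal/mol for the methyl member.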